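Look at the two partners on the board, and start with what sits where. One partner is `C/[CH:5]=[N+:8](/C)[O-:7]`. Here C5 carries a methyl group and one hydrogen and is joined by a double bond to N8. N8 carries a second methyl group and the oxygen O7, and the formal charges stand on these two atoms: plus on N8, minus on O7. The other partner is `N#C/[CH:6]=[CH:3]\C#N`. Its atoms C6 and C3 are joined by a double bond, and each of them carries one cyano group and one hydrogen. Written out, the change is `C/[CH:5]=[N+:8](/C)[O-:7].N#C/[CH:6]=[CH:3]\C#N>>C[C@@H:5]1[N:8](C)[O:7][C@H:3](C#N)[C@@H:6]1C#N`.

As drawn, from left to right, this step is a 1,3-dipolar cycloaddition of a nitrone to an alkene.

What must happen, going by the drawing alone? Two bonds form: C5-C6 and O7-C3. You can trace the new connections in the drawn product, which has a five-membered ring. Going round that ring you pass C5, N8, O7, C3 and C6. C5-N8 drops to a single bond, and C6-C3 drops to a single bond. In the drawn product the formal charges on N8 and O7 are gone. The methyl groups stay on C5 and N8, and the cyano groups stay on C6 and C3. The path we walk today is the exo one, with cyano as the reference group.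

Two conventions come in here. The level is B3LYP-D3(BJ)/def2-SVP in the gas phase, the energies are given in electronic energy and a barrier is counted from the complex of the two partners, unless something else is named. By bond order is meant the Wiberg bond order in the IAO basis. Now a plain statement about the walk as a whole: along the path the bonds change in one stage.

Where does the transition state lie? The transition state comes at 54% of the stretch of the path in which the bonds change. Stop there and look at C5-C6 and O7-C3: once 54% of the stretch of the path in which the bonds change lies behind, the electronic energy at B3LYP-D3(BJ)/def2-SVP in the gas phase has come to 14.1 kcal/mol above the complex of the two partners; C5-C6 measures 2.13 Å (bond order 0.43), O7-C3 measures 2.00 Å (0.43).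

How high is the barrier, then? The calculation finds a barrier of 14.1 kcal/mol above the complex of the two partners, in electronic energy at B3LYP-D3(BJ)/def2-SVP in the gas phase. Right beside it stands a barrier of 15.8 kcal/mol above the complex of the two partners, in electronic energy at ωB97M-V/def2-TZVP//B3LYP-D3(BJ)/def2-SVP in the gas phase.

And how far have the forming bonds come at that saddle point? The two forming bonds have made 44% of their change in bond order at the transition state, on average: by that measure (under 40% early, over 60% late) it is central; where it lies on the way, in per cent of the stretch, is another measure.

Now walk on along the path, and keep your eye on the same atoms, C5, C6, O7 and C3: once 100% of the stretch of the path in which the bonds change lies behind, the electronic energy at B3LYP-D3(BJ)/def2-SVP in the gas phase has come to 7.7 kcal/mol below the complex of the two partners; C5-C6 measures 1.62 Å (bond order 0.89), O7-C3 measures 1.53 Å (0.88).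

Note that the path goes on beyond the point at 100% of that stretch: the energy there is still 3.5 kcal/mol above the minimum at the product end of the path. From one end of the path to the other, the step comes out with a -11.2 kcal/mol reaction energy between the minima at the two ends of the path, in electronic energy at B3LYP-D3(BJ)/def2-SVP in the gas phase.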